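What did the forecaster have to go on? Only the drawn structures, the bonds that change, and the method to be used; no energy, no length and no bond order from the calculation. What the structures say can be read by anyone. The reaction is `NO[CH:8](N)[OH:5].[H]/[N:3]=[N:9]\[H]>>NO[C:8](N)=[O:5].[NH2:9][NH2:3]`. To fix the names, partner A is `NO[CH:8](N)[OH:5]`, which bears H8, O5, H5 and C8, and partner B is `[H]/[N:3]=[N:9]\[H]`, which bears N3 and N9. In partner A the carbon C8 carries a hydrogen, a hydroxyl group, an amino group and an aminooxy group. Partner B is a diazene with its two hydrogens on the same side. C8-H8 breaks and O5-H5 breaks; N3-H8 forms and N9-H5 forms. The carbon-oxygen bond C8-O5 rises to a double bond, and N9-N3 drops to a single bond. The reacting atoms H8, C8, O5, H5, N9 and N3 close a ring of six atoms at the transition state.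

How did the forecaster get from there to numbers? The forecaster reasoned that two hydrogens must be partly detached at once, and it reasoned that this should make the climb costly. It thought that lone-pair donation from the amino and aminooxy groups would weaken the bond from C8 to its hydrogen and should take something off that cost. The forecaster assumed that the diazene would need no reshaping, since its hydrogens already stand on one side. For the products it expected a clear release of energy, which should pull the saddle point toward the reactants. Against that, the forecaster argued that cyclic double transfers of hydrogen should be fairly symmetric, with each changing bond expected to be roughly midway. Its guess for the position was therefore central. For the lengths, the forecaster pictured the hydrogen leaving carbon as still distant from N3, and it expected the hydrogen leaving oxygen to sit closer to N9.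

What must be known to test this? The geometry of the saddle point comes up front. For the hydrogen that leaves carbon, the optimised structure has a C8-H8 distance of 1.11 Å at the reactant end of the path, and then a C8-H8 distance of 1.25 Å at the transition state. Its new partner is N3, and the saddle point shows an N3-H8 distance of 1.44 Å. On this distance, the forecast of 1.40 Å for N3-H8 was 0.04 Å too short, which counts as a hit. Where is the other hydrogen? It starts with an O5-H5 distance of 0.97 Å at the reactant end of the path and reaches an O5-H5 distance of 1.27 Å at the transition state. On the nitrogen side the structure carries an N9-H5 distance of 1.21 Å. The forecast of 1.30 Å for N9-H5 was 0.09 Å too long, which counts as a hit.

Lengths alone do not say how far each bond has come, and a measure has to be agreed: charges are IAO charges and bond orders are Wiberg bond orders in the IAO basis, at B3LYP-D3(BJ)/def2-SVP. By that measure, N3-H8 stands at 37% of its change in bond order at the transition state, and C8-H8 stands at 37% of its change in bond order. For the pair around H5, N9-H5 stands at 57% of its change in bond order, and O5-H5 stands at 56% of its change in bond order. Across the set, on average the four forming and breaking bonds stand at 47% of their change in bond order. The two bonds that only change their order can be asked as well: the computed structure has a bond order of 1.24 for C8-O5 and a bond order of 1.49 for N9-N3. How evenly do the changes run? The analysis returns a synchronicity of 0.86 at the transition state, and the path has a single stage. Does charge move between the molecules? Here partner A has given up 0.07 e of charge at the transition state. As to where the saddle point lies, the blind forecast that the transition state would be central holds: the saddle point is central.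

That leaves the energies, and a convention is needed for them: the level is ωB97M-V/def2-TZVP//B3LYP-D3(BJ)/def2-SVP in the gas phase and the energies are given in electronic energy, unless something else is named; a barrier is counted from the complex of the two partners. What does the step release? The two ends of the path are separated by a reaction energy of -37.6 kcal/mol in electronic energy between the minima at the two ends of the path at ωB97M-V/def2-TZVP//B3LYP-D3(BJ)/def2-SVP in the gas phase. How high is the climb, and how much does the answer depend on the functional? On the level of the geometries themselves the calculation finds a 25.3 kcal/mol barrier in electronic energy above the complex of the two partners at B3LYP-D3(BJ)/def2-SVP in the gas phase. A second functional on the same structures yields a 36.0 kcal/mol barrier in electronic energy above the complex of the two partners at M06-2X/def2-TZVP//B3LYP-D3(BJ)/def2-SVP in the gas phase. The value to be judged is a 36.4 kcal/mol barrier in electronic energy above the complex of the two partners at ωB97M-V/def2-TZVP//B3LYP-D3(BJ)/def2-SVP in the gas phase. Set against it, the blind forecast of 27.0 kcal/mol for the barrier in electronic energy above the complex of the two partners at ωB97M-V/def2-TZVP//B3LYP-D3(BJ)/def2-SVP in the gas phase was 9.4 kcal/mol too low.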